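`O=[S@@:8]1[CH2:9][CH:4]=[CH:1][CH2:6][O:2]1>>O=[S:8]=[O:2].[CH2:9]=[CH:4][CH:1]=[CH2:6]`

`CO[C:4]1=[CH:1][CH2:6][O:2][S@@:8](=O)[CH2:9]1>>CO[C:4]([CH:1]=[CH2:6])=[CH2:9].O=[S:8]=[O:2]`

Read from left to right, both reactions drawn here are of one class: each is a retro-hetero-Diels-Alder loss of sulfur dioxide from a sultine to a diene.

Common to the hydrogen member and the methoxy member is a six-membered ring of S8, C9, C4, C1, C6 and O2, with a double bond between C4 and C1 and an unlabelled oxygen on S8. In both reactions the C9-S8 and C6-O2 bonds break, and no new link forms between separate atoms. C9-C4 and C1-C6 each rise to a double bond, C4-C1 drops to a single bond, and O2-S8 rises to a double bond. The one change sits on C4: a hydrogen in the hydrogen member, a methoxy group in the methoxy member. C4 neither gains nor loses a neighbour; it stands next to C9, which loses S8. Each reaction gives sulfur dioxide and a diene of C9, C4, C1 and C6: butadiene from the hydrogen member, and from the methoxy member the same chain with the methoxy group on C4.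

One set of geometries, from the gas phase, serves both media; electronic energy and the level B3LYP-D3(BJ)/def2-SVP apply to every barrier here; the zero of both barriers is the reactant at its lowest located minimum; no lower barrier is named where the two lie within 1.0 kcal/mol.

The barriers in the gas phase are 21.2 kcal/mol for the hydrogen member and 19.8 kcal/mol for the methoxy member; between the two lies a gap of 1.4 kcal/mol, the methoxy member being the lower.

The hydrogen member's barrier stands at 21.5 kcal/mol and the methoxy member's at 19.2 kcal/mol in a conductor-like polarizable continuum model of toluene: the two lie 2.3 kcal/mol apart, and the methoxy member has the lower barrier.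

Set against the gas phase, the conductor-like model of toluene moves the hydrogen member's barrier by +0.3 kcal/mol and the methoxy member's by -0.6 kcal/mol: the gap (the methoxy member's barrier less the hydrogen member's) goes from -1.4 kcal/mol to -2.3 kcal/mol and so moves by 0.9 kcal/mol.

For the 289 pairs counted in this class, which 249 reactions make up, the sizes of the moves have these medians: 0.3 kcal/mol for a barrier, 0.2 kcal/mol for a gap; for eight of ten gaps the move is 0.5 kcal/mol or less; 148 of the pairs have a gap that is called in the gas phase: in the conductor-like model of toluene the order is kept in 138 of these, turned round in none and too close to call in 10; this pair is one of those counted.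

For a further pair of this class, carry the gap over from the gas phase to the conductor-like model of toluene unchanged and allow 0.5 kcal/mol, which covers eight cases of ten; a single barrier moves further, though by less than twice as much: 0.3 kcal/mol in the median against 0.2 kcal/mol; the 0.5 kcal/mol comes from the spread of the gaps' moves and says nothing of the error of the continuum model.

With 0.9 kcal/mol, the move of this pair's gap lies beyond the allowance of 0.5 kcal/mol; the pair's order holds: the methoxy member has the lower barrier in the gas phase and in the conductor-like model of toluene.

How often such an estimate holds was counted on some computed cases of the class; for further cases it may hold less often.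

Each member's transition state is the exo one; the endo paths are not compared here.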